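Here is the step on the board, and I want you to read it with me: `CC(C)N=[C:4]=[N:8]C.[O:9]=[CH:6][OH:5]>>CC(C)/N=[C:4](/[NH:8]C)[O:9][CH:6]=[O:5]`. The step drawn here, read from left to right, is an addition of a carboxylic acid to a carbodiimide over a ring of six, giving the O-acylisourea. Which bonds have to be made, and which broken? You make N8-H5 and C4-O9, and you break O5-H5. What do you start from? On the left stands a carbodiimide, its carbon C4 double-bonded to two nitrogens: N8, which carries a methyl group, and the other nitrogen, which carries an isopropyl group. Beside it stands formic acid, with C6 bearing one hydrogen, the doubly bonded oxygen O9 and the hydroxyl oxygen O5, whose hydrogen is H5. Where does H5 end up? It passes from O5 to N8, and N8 in the product carries the methyl group, the former H5 and C4. N8-C4 drops to a single bond. O9 is the oxygen that bonds to C4, and O9-C6 drops to a single bond, while C6-O5 rises to a double bond. What stands on the right, then? One molecule, with C4 bearing three neighbours: the nitrogen with the isopropyl group by a double bond, N8 and O9 by single bonds. By reaction energy is meant the difference between the separate, relaxed molecules of the two sides; all energies are electronic energies in the gas phase; the two levels differ in how the energy is computed, not in the structures: the geometries are those of B3LYP-D3(BJ)/def2-SVP. From B3LYP-D3(BJ)/def2-SVP to ωB97M-V/def2-TZVP this step's reaction energy goes from -20.5 kcal/mol to -17.9 kcal/mol: the reaction energy shifts by +2.6 kcal/mol. For this class (71 counted steps), shifts run from +1.9 kcal/mol to +3.1 kcal/mol in eight cases of ten, with a median of +2.2 kcal/mol; this step is not among those counted; it lies inside that span. For a further step in this class, the estimate of the reaction energy at ωB97M-V/def2-TZVP is the value at B3LYP-D3(BJ)/def2-SVP plus 2.2 kcal/mol, allowing 0.9 kcal/mol, as far as that span reaches from the median; such a margin covers the move from one level to the other and says nothing of the error left at the second. This step by the rule: -20.5 kcal/mol plus 2.2 kcal/mol comes to -18.3 kcal/mol; at ωB97M-V/def2-TZVP the calculation gives -17.9 kcal/mol; the two values lie 0.4 kcal/mol apart, inside the margin; without the median shift the two values lie 2.6 kcal/mol apart.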